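`O=c1o[cH:2][cH:9][cH:7][cH:8]1.O=[N+]([O-])c1ccc([C:3]#[CH:4])cc1`

What has to be made and broken among the labelled atoms C2, C3, C4, C7, C8 and C9 in `O=c1o[cH:2][cH:9][cH:7][cH:8]1.O=[N+]([O-])c1ccc([C:3]#[CH:4])cc1>>O=C1O[C@@H:2]2[CH:9]=[CH:7][C@H:8]1[CH:4]=[C:3]2c1ccc([N+](=O)[O-])cc1`? The step drawn here, read from left to right, is a Diels-Alder reaction of a 2-pyrone with an alkyne.

What are the two molecules? One, `O=c1[cH:8][cH:7][cH:9][cH:2]o1`, is a six-membered ring of five carbons and one oxygen. Its carbonyl carbon is bonded to the ring oxygen and to C8, and the ring oxygen is bonded to C2. The chain C2, C9, C7, C8 therefore runs from one end of the ring ester group to the other, and each of these four carbons carries one hydrogen. The other, `[CH:4]#[C:3]c1ccc([N+](=O)[O-])cc1`, is a terminal alkyne: C4 carries a hydrogen, and C3 carries a phenyl ring with a nitro group in the para position.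

Which atoms of the two molecules meet? Two new bonds form, C8-C4 and C2-C3. The carbon bonded to the carbonyl carbon meets the alkyne carbon that bears hydrogen, and the carbon bonded to the ring oxygen meets the alkyne carbon that bears the aryl group.

What becomes of the bonds already present? C8-C7 drops to a single bond, and C9-C2 drops to a single bond. C7-C9 rises to a double bond. The triple bond C4-C3 becomes a double bond. None of the bonds breaks.

What is new in the product? A six-membered carbon ring now runs through C2, C9, C7, C8, C4 and C3, and the ring ester group bridges C2 and C8. Each of these two atoms bears one hydrogen and is drawn as a stereocentre.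

Both barriers are electronic energies in the gas phase, counted from the separated molecules, on geometries from B3LYP-D3(BJ)/def2-SVP. +4.7 kcal/mol: by so much this step's barrier moves from B3LYP-D3(BJ)/def2-SVP, 18.7 kcal/mol, to ωB97M-V/def2-TZVP, 23.4 kcal/mol. Over 77 steps of the class, computed alike, that change has a median of +4.7 kcal/mol; its middle eight tenths run from +4.0 kcal/mol to +8.1 kcal/mol: this step lies inside that span. The barrier at B3LYP-D3(BJ)/def2-SVP with the class's median added came within 3.4 kcal/mol of the barrier at ωB97M-V/def2-TZVP in eight of ten or more of these steps: allow for as much on a next step of the class. For this step too the sum came within the allowance: 23.4 kcal/mol, 0.0 kcal/mol from its barrier at ωB97M-V/def2-TZVP; taken as it is, the barrier at B3LYP-D3(BJ)/def2-SVP misses that at ωB97M-V/def2-TZVP by 4.7 kcal/mol; this step is one of the 77 steps counted.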